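Groups at the reacting atoms, read off `C[CH2:8]\[CH:10]=[CH:3]/[CH:6]=[CH:1]\[CH:9]=[CH:11]\C(F)(F)F>>C\[CH:8]=[CH:10]/[CH:3]=[CH:6]\[CH:1]=[CH:9]/[CH2:11]C(F)(F)F`: C8 carries a methyl group, H8 and a second hydrogen, and C11 carries a trifluoromethyl group and one hydrogen. As drawn, from left to right, this step is a [1,7]-sigmatropic hydrogen shift. The reactant is an open chain. Its three double bonds alternate with single bonds along C10, C3, C6, C1, C9 and C11, with C10 and C11 at the two ends of that run. C8 is a methylene joined to C10 by a single bond. H8 is the atom that changes partner: H8-C8 breaks and H8-C11 forms. Along the chain, C8-C10, C3-C6 and C1-C9 each rise to a double bond, while C10-C3, C6-C1 and C9-C11 each drop to a single bond. In the product, C8 is a double-bond carbon bearing the methyl group and one hydrogen, and C11 is a methylene bearing the trifluoromethyl group, the former H8 and its original hydrogen. In this class one molecule passes through the saddle point; level, geometries and harmonic frequencies: B3LYP-D3(BJ)/def2-SVP, gas phase; both barriers count from the reactant at its lowest located minimum. Zero-point energy is what a molecule's vibrations keep at absolute zero; a barrier takes in its change from starting point to saddle point. For this step the calculation gives 21.1 kcal/mol in electronic energy and 18.4 kcal/mol with zero-point energy: its correction is -2.7 kcal/mol. -2.6 kcal/mol is the median correction over 369 of the class's steps, and -3.0 kcal/mol to -2.2 kcal/mol holds four in five of them; the step told here lies inside that range. With 2.6 kcal/mol taken off, the electronic barrier met the barrier with zero-point energy within 0.4 kcal/mol in at least four of five counted steps; the same serves for a further step of the class. Here: 18.5 kcal/mol with the median correction, 18.4 kcal/mol by the calculation: 0.1 kcal/mol apart, inside the margin.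

How often such an estimate holds was counted on some computed cases of the class; for further cases it may hold less often.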